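Looking at this step, what sits at the reacting atoms, and which bonds are different on the product side?

Read the groups off the drawing: `Br[C:3](=[CH2:4])[CH:8]=[O:2].C1C[CH:6]=[CH:7]O1>>Br[C:3]1=[CH:8][O:2][C@@H:6]2CCO[C@@H:7]2[CH2:4]1`. As drawn, from left to right, this step is a hetero-Diels-Alder reaction of a heterodiene with an alkene. The left-hand molecule, `[CH2:4]=[C:3](Br)[CH:8]=[O:2]`, has a bromine and a formyl group on C3; the formyl group is C8, with its hydrogen, and O2. The other neighbour of C3 is C4, a methylene end joined to C3 by a double bond. Those four atoms, C4, C3, C8 and O2, make up the heterodiene. The alkene, `[CH:6]1=[CH:7]OCC1`, is a five-membered ring that holds one oxygen. Its double-bonded carbons are C6 and C7, each with one hydrogen; C7 carries the ring oxygen, and C6 carries a ring methylene. On the right stands one molecule, `Br[C:3]1=[CH:8][O:2][C@@H:6]2CCO[C@@H:7]2[CH2:4]1`. C4-C7 is a new bond, and O2-C6 is a new bond. As drawn, no two atoms lose their connection altogether. C4-C3 drops to a single bond, C8-O2 drops to a single bond, C7-C6 drops to a single bond, and C3-C8 rises to a double bond. The new ring has six atoms, C3, C8, O2, C6, C7 and C4, and it shares C7-C6 with the five-membered ring.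

The comparison is of electronic energies in the gas phase; only the level of the energy changes: the geometries are those of B3LYP-D3(BJ)/def2-SVP; each reaction energy is taken between the separate, relaxed molecules of the two sides. The reaction energy of this step is -25.6 kcal/mol at B3LYP/def2-SVP, -32.1 kcal/mol at B3LYP-D3(BJ)/def2-SVP: a shift of -6.5 kcal/mol. Over 174 counted steps of this class, the shift has a median of -6.8 kcal/mol, eight of ten from -8.8 kcal/mol to -5.6 kcal/mol; this step, one of those counted, lies inside that span. On a further step of the class, the class's rule gives its reaction energy at B3LYP-D3(BJ)/def2-SVP as the one at B3LYP/def2-SVP less 6.8 kcal/mol, with a margin of 2.0 kcal/mol, as far as that span reaches from the median; what the margin covers is the shift's spread among the counted steps, not the error of either level. For this step the rule yields -25.6 kcal/mol less 6.8 kcal/mol, that is -32.4 kcal/mol; at B3LYP-D3(BJ)/def2-SVP the calculation gives -32.1 kcal/mol; the difference, 0.3 kcal/mol, is inside the margin.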